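Start at the reactant end of the path, before any bond has started to change. Two separate molecules are there, and I read them the way I read any pair of starting materials. One is the nitrile oxide `CC(=O)[C:4]#[N+:7][O-:9]`, with the chain C4, N7, O9, a triple bond C4-N7, a positive charge on N7 and a negative charge on O9. The other is the alkene `CO[C:2](C)=[CH2:5]`, with its double bond C2-C5. Drawn from end to end, the step is `CC(=O)[C:4]#[N+:7][O-:9].CO[C:2](C)=[CH2:5]>>CO[C@@:2]1(C)[C:4](C(C)=O)=[N:7][O:9][CH2:5]1`. As drawn, from left to right, this step is a 1,3-dipolar cycloaddition of a nitrile oxide to an alkene.

Now I go through what has to be redrawn to get from left to right. Two bonds form, and each joins one molecule to the other. The new bond C4-C2 links the carbon end of the nitrile oxide to the substituted carbon of the alkene. The new bond O9-C5 links the oxygen end of the nitrile oxide to the methylene carbon of the alkene. No bond is drawn as breaking, no hydrogen moves, and no atom leaves. The double bond C2-C5 drops to a single bond. The triple bond C4-N7 drops to a double bond. The bond N7-O9 is one line on both sides of the drawing, and the charges on N7 and O9 are gone from the drawn product. At the saddle point, the reacting atoms C2, C4, N7, O9 and C5 form a ring of five atoms.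

The product is one molecule, `CO[C@@:2]1(C)[C:4](C(C)=O)=[N:7][O:9][CH2:5]1`. It contains a five-membered ring that runs from C2 to C4, N7, O9 and C5, and then closes back on C2.

Next, I look at what the reacting atoms carry. C4 bears an acetyl group, attached through its carbonyl carbon, and that group stays on C4 throughout. C2 bears a methoxy group and a methyl group, and both stay on C2. C5 bears two hydrogens and no other group, and it ends as a ring methylene bonded to O9 and C2. N7 and O9 bear no groups of their own. In the product, C4 and C2 are neighbours in the ring, with the acetyl group on one and the methoxy and methyl groups on the other. C2 now has four different groups on it, the methoxy oxygen, the methyl group, C4 and C5, and the product is drawn as one mirror form at that centre.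

A bond's progress is the share made of its change in Wiberg bond order from end to end of the path; the energies, electronic, in the gas phase, at B3LYP-D3(BJ)/def2-SVP, count from the complex of the two partners. 20.7 kcal/mol is the barrier, -31.3 kcal/mol the reaction energy. The saddle point in numbers: C4-C2 2.19 Å (bond order 0.31) and O9-C5 2.31 Å (bond order 0.24). The 1,461 steps of its class, computed alike, have a median of 26% for how far the two forming bonds have come at the saddle point, and eight of ten lie between 21% and 31%; here it is 29% on the mean: this step lies inside that span. These steps split at their median reaction energy, -34.6 kcal/mol: the more downhill half has its saddle points at a median of 24%, the other half at 29%: in this class the bonds have come less far at the saddle points of the more downhill steps; this step is of the less downhill half. Three classes, computed alike and ordered by their median reaction energies, each with that median and, behind it, the median of how far the bonds have come at its saddle points: this step's own class, 1,461 steps: -34.6 kcal/mol, 26%; 342 steps of the kind a [2+2] cycloaddition of a ketene with a carbonyl compound to a beta-lactone: -30.7 kcal/mol, 34%; 284 steps of the kind a four-electron ring opening of a 1-azetine: -6.2 kcal/mol, 46%. In this step's class the bonds have come within 5 points of the class's median in eight of ten or more of the steps: so much to allow for on a next step of the class; less far the more downhill that next step is. For steps of this kind the more reliable ωB97M-V/def2-TZVP puts the reaction energy about 10 kcal/mol lower than B3LYP-D3(BJ)/def2-SVP does, which would make it about -41 kcal/mol for this step. At ωB97M-V/def2-TZVP the median reaction energy for this step's class would be about -45 kcal/mol in place of -34.6 kcal/mol.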